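`C[N+:6](=[CH2:9])[N-:2]C(=O)C(F)(F)F.CN(C)[CH:7]=[CH2:8]`

Which bonds have to be made and broken, C9-C8 and N2-C7 among them, when you read `C[N+:6](=[CH2:9])[N-:2]C(=O)C(F)(F)F.CN(C)[CH:7]=[CH2:8]>>CN(C)[C@H:7]1[N:2](C(=O)C(F)(F)F)[N:6](C)[CH2:9][CH2:8]1`? The step drawn here, read from left to right, is a 1,3-dipolar cycloaddition of an azomethine imine to an alkene. Start on the left, where you have two molecules. The azomethine imine is a chain of three atoms, C9, N6 and N2, and it is drawn with a formal plus charge on N6 and a formal minus charge on N2. What sits on that chain? N6 bears a methyl group, N2 bears the trifluoroacetyl group, and C9 is a methylene end. The alkene has its double bond between C7 and C8. C7 bears the dimethylamino group, and C8 is a methylene end as well. Now look at the right, where you have one molecule. It has a five-membered ring of three carbons and two neighbouring nitrogens, and it carries no formal charge. Which end of the chain finds which end of the alkene? C9-C8 forms between the two methylene ends, and N2-C7 forms between the nitrogen with the trifluoroacetyl group and the carbon with the dimethylamino group. And what has to give way? No pair of atoms is parted outright: C9-N6 drops to a single bond, and C8-C7 drops to a single bond. The product's drawing also fixes a configuration at the ring carbon bearing the dimethylamino group. Both reaction energies are differences between the separate, relaxed molecules of the two sides, product side less reactant side; the class is one in which two molecules become one; the geometries, the harmonic frequencies and the energies all come from one level, B3LYP-D3(BJ)/def2-SVP in the gas phase. In electronic energy the reaction energy is -38.0 kcal/mol, with zero-point energy -33.5 kcal/mol: this step's correction comes to +4.5 kcal/mol. Zero-point energy is what vibrations hold even at absolute zero; where two molecules join, part of their translation and rotation turns into new vibrations, which add to the product side's zero-point energy. Leaving the class aside and counting all 22,029 computed steps in which two molecules become one, none larger than 28 non-hydrogen atoms, the median correction is +4.5 kcal/mol, four in five from +3.4 kcal/mol to +5.6 kcal/mol; for a similar step of a class not counted here: add 4.5 kcal/mol to its electronic reaction energy; margin 1.1 kcal/mol. That count is mostly of cycloadditions, though, and a whole class of any kind can lie outside its margin. Narrowed to this class (238 counted steps) the median correction is +4.7 kcal/mol and four in five fall between +4.3 kcal/mol and +5.1 kcal/mol; this step lies inside that range. The reaction energy with zero-point energy of a further step of this class is estimated by its electronic reaction energy plus 4.7 kcal/mol, the margin being 0.4 kcal/mol, as far as that range reaches from the median; such a margin covers the correction alone and says nothing of how accurate either reaction energy is. On this step the rule by the count of molecules gives -33.5 kcal/mol, which is the computed value to the tenth. By the class's median, -38.0 kcal/mol plus 4.7 kcal/mol, the estimate for this step is -33.3 kcal/mol: a gap of 0.2 kcal/mol to the computed -33.5 kcal/mol, inside the class's margin of 0.4 kcal/mol; on this step the rule by the count of molecules is the closer of the two.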